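`C[O:9][C:3](=[O:6])[C:8](C)=[C:5](N)N`

Two bonds carry this step: C5-O9 forms and C3-O9 breaks. In `C[O:9][C:3](=[O:6])[C:8](C)=[C:5](N)N` the methoxy oxygen O9 sits on the ester carbon C3, and C3 is joined through C8 to C5, the carbon that bears the two amino groups. In `C[O:9][C:5](N)(N)[C:8](C)=[C:3]=[O:6]` the same oxygen sits on C5. The methoxy group has moved from one end of the three-carbon unit to the other.

What happens to the bonds in between? As drawn, C5-C8 drops to a single bond and C3-C8 rises to a double bond. C3 keeps its double bond to O6, so the product holds a chain of two double bonds running through C8, C3 and O6.

Which atoms take part at the saddle point? They are C3, C8, C5 and O9, and at the saddle point these reacting atoms form a ring of four.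

How high is the climb to that ring, and what does the product side cost? An energy needs a convention, given here once: the level is B3LYP-D3(BJ)/def2-SVP in the gas phase and the energies are given in electronic energy, unless something else is named; a barrier is counted from the minimum at the reactant end of the path. The search for the saddle point and its neighbouring minima ends in a 48.5 kcal/mol barrier in electronic energy above the minimum at the reactant end of the path at B3LYP-D3(BJ)/def2-SVP in the gas phase. Across the whole step the calculation finds a reaction energy of 38.8 kcal/mol in electronic energy between the minima at the two ends of the path at B3LYP-D3(BJ)/def2-SVP in the gas phase.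

What does the barrier become when the dispersion term is left out? The single points then show a 49.2 kcal/mol barrier in electronic energy above the minimum at the reactant end of the path at B3LYP/def2-SVP//B3LYP-D3(BJ)/def2-SVP in the gas phase. As for the term itself, at B3LYP-D3(BJ)/def2-SVP, in electronic energy, the D3(BJ) dispersion term moves the barrier, counted from the minimum at the reactant end of the path, by 0.7 kcal/mol, which counts as about the same.

What does the next level in the series say? It yields a 51.9 kcal/mol barrier in electronic energy above the minimum at the reactant end of the path at M06-2X/def2-TZVP//B3LYP-D3(BJ)/def2-SVP in the gas phase, along with a reaction energy of 34.5 kcal/mol in electronic energy between the minima at the two ends of the path at M06-2X/def2-TZVP//B3LYP-D3(BJ)/def2-SVP in the gas phase. Set against the starting value, going from B3LYP-D3(BJ)/def2-SVP to M06-2X/def2-TZVP//B3LYP-D3(BJ)/def2-SVP, in electronic energy in the gas phase, raises the barrier, counted from the minimum at the reactant end of the path, by 3.4 kcal/mol.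

And the remaining level? Here the step comes out with a 48.3 kcal/mol barrier in electronic energy above the minimum at the reactant end of the path at ωB97M-V/def2-TZVP//B3LYP-D3(BJ)/def2-SVP in the gas phase, and beside it stands a reaction energy of 34.0 kcal/mol in electronic energy between the minima at the two ends of the path at ωB97M-V/def2-TZVP//B3LYP-D3(BJ)/def2-SVP in the gas phase. For the comparison with the starting value, going from B3LYP-D3(BJ)/def2-SVP to ωB97M-V/def2-TZVP//B3LYP-D3(BJ)/def2-SVP, in electronic energy in the gas phase, moves the barrier, counted from the minimum at the reactant end of the path, by 0.2 kcal/mol, which counts as about the same.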